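Let me lay out the common ground before anything else. Both paths start from the same molecule, `C[C@:4]1(c2ccccc2F)[CH2:8][C:5](=O)[O:1]1`. It is a four-membered ring with a carbonyl group on it. C4 carries a methyl group and an ortho-fluorophenyl group. C8 is the methylene carbon. C5 is the carbonyl carbon. O1 bridges C5 and C4. Both paths break two ring bonds, and both end in two separate molecules. The methyl group and the fluorophenyl group stay on C4 throughout. C4 is a stereocentre as drawn, and neither path leaves one in its products. That is what they share.

Now the fork. I write down the loss of a ketene: `C[C@:4]1(c2ccccc2F)[CH2:8][C:5](=O)[O:1]1>>C[C:4](c1ccccc1F)=[O:1].O=[C:5]=[CH2:8]`. C8-C4 breaks. O1-C5 breaks. C8-C5 rises to a double bond. C4-O1 rises to a double bond. I get the ketone `CC(=O)c1ccccc1F` and the ketene `C=C=O`.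

Then the loss of carbon dioxide: `C[C@:4]1(c2ccccc2F)[CH2:8][C:5](=O)[O:1]1>>C[C:4](c1ccccc1F)=[CH2:8].O=[C:5]=[O:1]`. Here C8-C5 breaks. C4-O1 breaks. C8-C4 rises to a double bond. O1-C5 rises to a double bond. I get the alkene `C=C(C)c1ccccc1F` and `O=C=O`.

So the four ring bonds split into two pairs, and each path breaks one pair. The pair that one path breaks is the pair that the other path keeps. I am clear on the bookkeeping now.

What is open? How far has each breaking bond come at its transition state? How high is each barrier? What do the four ring atoms carry in charge at the two transition states? I take these in that order.

I need my yardstick for the bonds. By bond order is meant the Wiberg bond order in the IAO basis, by charge the IAO charge, at B3LYP-D3(BJ)/def2-SVP.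

I start with the ketene loss and its two breaking bonds. C8-C4 stands at 71% of its change in bond order at the transition state of the loss of a ketene path. For the other one, O1-C5 stands at 43% of its change in bond order. I put the two side by side: at the transition state of the loss of a ketene path, O1-C5 is less advanced than C8-C4.

Same question for the carbon dioxide loss. C4-O1 stands at 84% of its change in bond order at the transition state of the loss of carbon dioxide path. For its partner, C8-C5 stands at 29% of its change in bond order. Again side by side: C4-O1 is further along than C8-C5 at the transition state of the loss of carbon dioxide path.

Where does each transition state stand along its own path? The transition state is central in both paths.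

Now the energies, and I want one common zero for both. The level is ωB97M-V/def2-TZVP//B3LYP-D3(BJ)/def2-SVP in the gas phase and the energies are given in electronic energy, unless something else is named; a barrier is counted from the reactant at its lowest located minimum. How high is each barrier from that shared reactant? Going from the loss of a ketene path to the loss of carbon dioxide path lowers the barrier in electronic energy above the reactant at its lowest located minimum at ωB97M-V/def2-TZVP//B3LYP-D3(BJ)/def2-SVP in the gas phase by 15.6 kcal/mol, from 55.5 kcal/mol to 39.9 kcal/mol. That settles the verdict on the numbers: the loss of carbon dioxide path is favoured over the loss of a ketene path, of the paths computed. I look at the same two barriers once more, and the barrier in electronic energy above the reactant at its lowest located minimum at B3LYP-D3(BJ)/def2-SVP in the gas phase on the loss of carbon dioxide path, 33.1 kcal/mol, is lower than that on the loss of a ketene path, 48.7 kcal/mol.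

What about the two ends of each reaction? The reaction energy in electronic energy between the separate, relaxed molecules of the two sides at ωB97M-V/def2-TZVP//B3LYP-D3(BJ)/def2-SVP in the gas phase on the loss of a ketene path, 28.8 kcal/mol, is higher than that on the loss of carbon dioxide path, -5.7 kcal/mol.

That leaves the charges. I go round the ring, atom by atom, and I keep the two transition states side by side.

What about C8? The charge on C8 at the transition state of the loss of carbon dioxide path, -0.36 e, is more positive than that at the transition state of the loss of a ketene path, -0.46 e.

And C4? The charge on C4 at the transition state of the loss of carbon dioxide path, 0.24 e, is more negative than that at the transition state of the loss of a ketene path, 0.36 e.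

And O1? The charge on O1 at the transition state of the loss of carbon dioxide path, -0.55 e, is more negative than that at the transition state of the loss of a ketene path, -0.38 e.

Now the carbonyl carbon. The charge on C5 at the transition state of the loss of a ketene path, 0.45 e, is more negative than that at the transition state of the loss of carbon dioxide path, 0.55 e.

Does the charge on C5 go along with the barrier here?

In this pair the lower barrier in electronic energy above the reactant at its lowest located minimum at ωB97M-V/def2-TZVP//B3LYP-D3(BJ)/def2-SVP in the gas phase goes with the more positive charge on C5 at the transition state.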